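Student: When someone quotes "the barrier" for this rearrangement, which number do they mean?

Tutor: Look at the drawing before any number. The reactant `C[C:7](=[CH2:3])[O:4][CH2:6]/[CH:2]=[CH:1]/c1cccnc1` has an oxygen, O4, between two alkene units. On one side stands C7, which carries a methyl group and a double bond to the methylene C3. On the other side the methylene C6 leads to C2 and C1, and C1 carries a pyridine ring. In the product `C[C:7]([CH2:3][C@@H:1](c1cccnc1)[CH:2]=[CH2:6])=[O:4]` the C3-C1 bond forms and the O4-C6 bond breaks. C7-O4 rises to a double bond, and C6-C2 rises to a double bond. C3-C7 drops to a single bond, and C2-C1 drops to a single bond. The reacting atoms form a ring of six atoms at the transition state, in a chair shape.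

A forecaster who saw only the structures reasoned as follows. It reasoned that the methyl group on C7 would support the growing carbonyl character and so bring the barrier down somewhat. It expected the loss of conjugation between the alkene and the pyridine ring to push the barrier up again, and it thought that the ring could spread partial charge and partly make up for that. For the reaction energy the forecaster reasoned that gaining a ketone carbonyl should release much energy. It expected the lost conjugation and the move to a terminal alkene to take back some of that release.

Now the convention: energies are given in electronic energy at ωB97M-V/def2-TZVP//B3LYP-D3(BJ)/def2-SVP in the gas phase, unless something else is named, and a barrier is counted from the reactant at its lowest located minimum. For the saddle point the calculation finds a barrier in electronic energy above the reactant at its lowest located minimum at ωB97M-V/def2-TZVP//B3LYP-D3(BJ)/def2-SVP in the gas phase that comes to 32.7 kcal/mol. On the height of the climb, the blind forecast of 27.0 kcal/mol for the barrier in electronic energy above the reactant at its lowest located minimum at ωB97M-V/def2-TZVP//B3LYP-D3(BJ)/def2-SVP in the gas phase came out 5.7 kcal/mol too low. The blind forecast of -16.0 kcal/mol for the reaction energy in electronic energy between the separate, relaxed molecules of the two sides at ωB97M-V/def2-TZVP//B3LYP-D3(BJ)/def2-SVP in the gas phase came out 0.5 kcal/mol too high, which counts as a hit.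

That is one number among several for the same saddle point. Zero-point energy is the vibrational energy that a molecule keeps even in its lowest vibrational state. With it included, going from electronic energy to electronic energy with zero-point energy at B3LYP-D3(BJ)/def2-SVP in the gas phase lowers the barrier, counted from the reactant at its lowest located minimum, by 1.4 kcal/mol. One kind of energy further on, going from electronic energy to enthalpy at B3LYP-D3(BJ)/def2-SVP in the gas phase lowers the barrier, counted from the reactant at its lowest located minimum, by 1.8 kcal/mol. As for the harmonic free energy, going from electronic energy to free energy (harmonic, 1 atm) at B3LYP-D3(BJ)/def2-SVP in the gas phase moves the barrier, counted from the reactant at its lowest located minimum, by 0.3 kcal/mol, which counts as about the same. Treating the low modes after Grimme leaves a barrier in free energy (low modes after Grimme, 1 atm) above the reactant at its lowest located minimum at ωB97M-V/def2-TZVP//B3LYP-D3(BJ)/def2-SVP in the gas phase that comes to 32.0 kcal/mol, and at the other standard state the same treatment gives a barrier in free energy (low modes after Grimme, 1 M) above the reactant at its lowest located minimum at ωB97M-V/def2-TZVP//B3LYP-D3(BJ)/def2-SVP in the gas phase that comes to 32.0 kcal/mol.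

Next keep the geometries and change the level: the barrier in electronic energy above the reactant at its lowest located minimum in the gas phase, always with the saddle point and the minima on both sides as optimised at B3LYP-D3(BJ)/def2-SVP, comes to 27.6 kcal/mol at B3LYP-D3(BJ)/def2-SVP, 25.7 kcal/mol at B3LYP-D3(BJ)/def2-TZVP, 33.9 kcal/mol at M06-2X/6-31G(d), 34.2 kcal/mol at M06-2X/def2-TZVP and 32.7 kcal/mol at ωB97M-V/def2-TZVP. Against the geometry's own level, in electronic energy in the gas phase, the change from B3LYP-D3(BJ)/def2-SVP to B3LYP-D3(BJ)/def2-TZVP//B3LYP-D3(BJ)/def2-SVP lowers the barrier, counted from the reactant at its lowest located minimum, by 1.9 kcal/mol. With another functional, in electronic energy in the gas phase, the change from B3LYP-D3(BJ)/def2-SVP to M06-2X/def2-TZVP//B3LYP-D3(BJ)/def2-SVP raises the barrier, counted from the reactant at its lowest located minimum, by 6.6 kcal/mol.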